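`[CH2:7]=[NH+:6][CH2-:9].C[C:2](C)=[CH:1]CC#N>>C[C:2]1(C)[CH2:7][NH:6][CH2:9][C@H:1]1CC#N`

`[CH2:7]=[NH+:6][CH2-:9].C[C:2](C)=[CH:1]C(F)(F)F>>C[C:2]1(C)[CH2:7][NH:6][CH2:9][C@@H:1]1C(F)(F)F`

One class holds both reactions shown: taken from left to right as drawn, either one is a 1,3-dipolar cycloaddition of an azomethine ylide to an alkene.

Both reactions start from the same partner on the left-hand side: the azomethine ylide, with its methylene end C7 double-bonded to N6, which bears a hydrogen and a formal plus charge, and its other end C9, which bears a formal minus charge. The second partner in the cyanomethyl member is an alkene with two methyl groups on C2 and a hydrogen and a cyanomethyl group on C1; in the trifluoromethyl member, a trifluoromethyl group stands on C1 in place of the cyanomethyl group. Each right-hand side is one neutral molecule: a saturated five-membered ring of C2, C7, N6, C9 and C1. For both members, the right-hand side has two bonds that the left-hand side lacks: C7-C2 forms, and C9-C1 forms. The double bonds of the left-hand side are gone: C7-N6 drops to a single bond, and C2-C1 drops to a single bond. The one group that changes from member to member is the substituent on C1. In the cyanomethyl member and the trifluoromethyl member alike, it sits directly on C1, an atom whose bonds change, on the alkene on the left-hand side and on the ring on the right-hand side.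

At neither level is a structure relaxed again: reactants and products stand as optimised at B3LYP-D3(BJ)/def2-SVP; which member has the lower, that is the more negative, reaction energy is said only for differences above 1.0 kcal/mol; one definition serves both members: right-hand side less left-hand side, taken between the separate, relaxed molecules of the two sides; what is compared throughout is the electronic reaction energy in the gas phase.

At B3LYP-D3(BJ)/def2-SVP the cyanomethyl member shows a reaction energy of -65.0 kcal/mol, the trifluoromethyl member one of -66.8 kcal/mol; the difference comes to 1.8 kcal/mol, and the lower value belongs to the trifluoromethyl member.

The reaction energies at B3LYP-D3(BJ)/def2-TZVP are -58.9 kcal/mol (the cyanomethyl member) and -59.4 kcal/mol (the trifluoromethyl member); the two differ by 0.5 kcal/mol: too close to call.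

Subtracting the cyanomethyl member's reaction energy from the trifluoromethyl member's gives the energy of a formal exchange: the trifluoromethyl member's reaction forwards, the cyanomethyl member's backwards.

From B3LYP-D3(BJ)/def2-SVP to B3LYP-D3(BJ)/def2-TZVP, +6.1 kcal/mol is the shift of the cyanomethyl member's reaction energy and +7.4 kcal/mol that of the trifluoromethyl member's; the difference was -1.8 kcal/mol and becomes -0.5 kcal/mol: a change of 1.3 kcal/mol.

Within the class (381 counted pairs from 354 reactions), one reaction energy shifts by 6.7 kcal/mol and a pair's difference by 0.5 kcal/mol (median sizes); in eight pairs out of ten the difference changes by 1.1 kcal/mol at most; of 298 pairs with a lower member at B3LYP-D3(BJ)/def2-SVP, that member is still the lower at B3LYP-D3(BJ)/def2-TZVP in 260, the other one in none, and the call is too close in 38; this pair is part of that count.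

In the case of one more pair from this class, take the difference at B3LYP-D3(BJ)/def2-TZVP to be its value at B3LYP-D3(BJ)/def2-SVP: within 1.1 kcal/mol of that value eight times out of ten; in 260 of the 298 ranked pairs the lower member stays the same; the 0.5 kcal/mol of a difference compares with 6.7 kcal/mol for a reaction energy on its own: at least double; what is measured is the change of level, not the error of either level.

This pair: a change of 1.3 kcal/mol in the difference, outside the 1.1 kcal/mol that covers eight pairs in ten; and a ranking is possible at B3LYP-D3(BJ)/def2-SVP (the trifluoromethyl member lower) but not at B3LYP-D3(BJ)/def2-TZVP.

How often such an estimate holds was counted on some computed cases of the class; for further cases it may hold less often.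

The reaction energies are better taken from ωB97M-V/def2-TZVP, which on the same geometries gives -72.4 kcal/mol for the cyanomethyl member and -73.4 kcal/mol for the trifluoromethyl member.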